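Start with what sits on the ring of `[CH2:2]=[CH:3][CH2:9][O:10][c:5]1[cH:1][cH:7][c:6](N(C)C(C)=O)[cH:12][cH:13]1`. Ring carbon C5 bears O10, and O10 bears the allyl chain C9, C3, C2, with its double bond between C3 and C2. Next to C5 stands C1, which carries one hydrogen. Beyond C1 comes C7, also with one hydrogen, and then C6, straight across the ring from C5. C6 carries the amide nitrogen, and that nitrogen has a methyl and an acetyl group on it. On the other side of C5 lie C13 and C12, each with one hydrogen.

The reaction as drawn is `CC(=O)N(C)[c:6]1[cH:7][cH:1][c:5]([O:10][CH2:9][CH:3]=[CH2:2])[cH:13][cH:12]1>>CC(=O)N(C)[C:6]1=[CH:7][C@@H:1]([CH2:2][CH:3]=[CH2:9])[C:5](=[O:10])[CH:13]=[CH:12]1`. C1-C2 forms and O10-C9 breaks. Around those two bonds the rest of the drawing has to shift. C5-O10 rises to a double bond, and C9-C3 rises to a double bond. C3-C2 drops to a single bond. So the allyl chain leaves oxygen and lands on C1 end for end, with C2 on the ring and C9 at the new outer end of the double bond. In the ring, C1-C5 and C1-C7 each drop to a single bond, and C7-C6 rises to a double bond. C1 ends up carrying a hydrogen and the allyl chain, C5 is a ketone carbon, and the product ring has two carbon-carbon double bonds.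

Both paths make and break exactly these bonds from the same ether. They go by the names chair and boat, after the form of cyclohexane that the atoms of the reacting ring roughly take at the saddle point. The chair path leads to `[CH2:9]=[CH:3][CH2:2][C@@H:1]1[CH:7]=[C:6](N(C)C(C)=O)[CH:12]=[CH:13][C:5]1=[O:10]` and the boat path to `[CH2:9]=[CH:3][CH2:2][C@H:1]1[CH:7]=[C:6](N(C)C(C)=O)C=C[C:5]1=[O:10]`. The two drawings have the same connections and are mirror images, but the hand drawn at C1 is arbitrary, since each path gives both enantiomers.

The forecaster reasoned that the chair shape would keep the developing orbitals of the reacting atoms aligned with little eclipsing. The forecaster thought that the boat would eclipse C3 and its hydrogen over the ring. It reasoned that the folded allyl unit would also have to lie close to the flat ring. The forecaster judged that the amide nitrogen would lower both barriers by roughly the same amount, and that it would not tell the two shapes apart. The forecaster expected that the chair path would have the lower barrier, and it guessed a definite figure for the gap.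

Here the level is ωB97M-V/def2-TZVP//B3LYP-D3(BJ)/def2-SVP in the gas phase, energies are told in electronic energy and a barrier is measured from the reactant at its lowest located minimum, save where something else is named. The blind forecast that the chair path would have the lower barrier holds: the barrier in electronic energy above the reactant at its lowest located minimum at ωB97M-V/def2-TZVP//B3LYP-D3(BJ)/def2-SVP in the gas phase on the chair path, 41.7 kcal/mol, is lower than that on the boat path, 44.8 kcal/mol. Now the size of the gap. The blind forecast of 4.0 kcal/mol for the gap by which the chair path would lie below the other, both barriers taken in electronic energy above the reactant at its lowest located minimum at ωB97M-V/def2-TZVP//B3LYP-D3(BJ)/def2-SVP in the gas phase, came out 0.9 kcal/mol too large, which counts as a hit.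

In the calculation, the chair path is favoured over the boat path, of the paths computed. In plain figures, the barrier in electronic energy above the reactant at its lowest located minimum at ωB97M-V/def2-TZVP//B3LYP-D3(BJ)/def2-SVP in the gas phase of the boat path lies 3.1 kcal/mol above that of the chair path. The two products come next, and the reaction energy in electronic energy between the reactant and the product, each at its lowest located minimum at ωB97M-V/def2-TZVP//B3LYP-D3(BJ)/def2-SVP in the gas phase on the chair path, 10.3 kcal/mol, and that on the boat path, 10.3 kcal/mol, are about the same.

That leaves the saddle points themselves. Bond orders are Wiberg bond orders in the IAO basis, at B3LYP-D3(BJ)/def2-SVP. Placed along the path from ether to ketone, the transition state is central in both paths. Which of the two bonds, C1-C2 or O10-C9, has moved further at each saddle point? At the chair transition state, O10-C9 is further along than C1-C2, and at the boat transition state, O10-C9 is further along than C1-C2. Set beside each other, the two paths are about the same in the mean share of their change in bond order that the two forming and breaking bonds have made, the share of its change in bond order that C1-C2 has made, the share of its change in bond order that O10-C9 has made and the synchronicity, all at the transition state.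

One more pair of barriers comes from the method behind the geometries. The barrier in electronic energy above the reactant at its lowest located minimum at B3LYP-D3(BJ)/def2-SVP in the gas phase on the chair path, 35.9 kcal/mol, is lower than that on the boat path, 37.5 kcal/mol.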